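The first partner, `C=CC[N+:1](=[CH2:2])[O-:9]`, carries a formal positive charge on N1 and a formal negative charge on O9. N1 is drawn with a double bond to the methylene carbon C2, and its third substituent is an allyl group. The alkene of that allyl group takes no part in the step. The second partner, `C/[CH:7]=[CH:5]/C(F)(F)F`, is an alkene of E geometry. Its carbon C7 bears a methyl group, and its carbon C5 bears a trifluoromethyl group. In the product `C=CC[N:1]1[CH2:2][C@@H:7](C)[C@H:5](C(F)(F)F)[O:9]1` the atoms N1, C2, C7, C5 and O9 make up a saturated five-membered ring.

Comparison of the drawn structures gives the list of changes. C2-C7 forms, and O9-C5 forms. C2-N1 drops to a single bond, and C7-C5 drops to a single bond. The formal charges on N1 and O9 are gone in the product. The methyl group and the trifluoromethyl group end up on neighbouring ring carbons. At the transition state the reacting atoms form a ring of five atoms, and its shape is exo. Endo and exo go by the alkene's methyl group here, and not by its trifluoromethyl group.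

Several things remain open once the structures have been read. Does the path pass through one stage or through several? Where on it does the transition state lie? At which point does each of the two new bonds reach the midpoint of its change? How high is the barrier?

Two conventions are needed for the walk along the path. For the description of the bonds, the bond orders are of Wiberg's kind, in the IAO basis and the charges are IAO charges. For the energy scale, energies are given in electronic energy at B3LYP-D3(BJ)/def2-SVP in the gas phase, unless something else is named, and a barrier is counted from the complex of the two partners.

The walk starts at the reactant end, where the two distances between the partners are the things to look at: 3% into the stretch of the path in which the bonds change, the electronic energy at B3LYP-D3(BJ)/def2-SVP in the gas phase stands at 7.1 kcal/mol above the complex of the two partners; C2-C7 is 2.79 Å long (bond order 0.06), O9-C5 is 2.56 Å long (0.06). On the overall form of the profile, the calculation finds that the path has a single stage.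

The next thing to locate is the top of the profile, and the transition state lies at 51% of the stretch of the path in which the bonds change. In terms of the bonds themselves, judged by how far the bond changes have come, the transition state is early. Each new bond has its own midpoint on the path. For the carbon-carbon bond, C2-C7 reaches half of its change at 55% of the stretch of the path in which the bonds change. For the carbon-oxygen bond, O9-C5 reaches half of its change at 63% of that stretch.

The height of the top is the remaining quantity on the reactant side. The path's own profile has a barrier of 16.2 kcal/mol in electronic energy above the complex of the two partners at B3LYP-D3(BJ)/def2-SVP in the gas phase. An energy evaluation on the same geometries yields a barrier of 19.2 kcal/mol in electronic energy above the complex of the two partners at ωB97M-V/def2-TZVP//B3LYP-D3(BJ)/def2-SVP in the gas phase.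

What is left to inspect is the product end, where the ring atoms stand close to their final distances: 96% into the stretch of the path in which the bonds change, the electronic energy at B3LYP-D3(BJ)/def2-SVP in the gas phase stands at 11.0 kcal/mol below the complex of the two partners; C2-C7 is 1.59 Å long (bond order 0.94), O9-C5 is 1.62 Å long (0.85).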